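The forecaster thought first of a ring contraction when it saw `C[c:8]1c([NH2:4])[cH:7][o:2][cH:3]1` drawn beside `C[C:8](C1=[CH:7][NH2+:4]1)=[CH:3][O-:2]`. Let us put both on the board. On the left we have a five-membered ring with O2 between C7 and C3, an amino group with N4 on the carbon next to C7, and a methyl group on C8. On the right N4 sits in a three-membered ring with C7, it carries a formal positive charge, and O2 carries a formal negative charge at the end of an open chain. Two bonds tell the story as drawn: C7-N4 forms, and O2-C7 breaks.

How did the forecaster go from there? The forecaster reasoned that opening the five-membered ring would cost the reactant its cyclic stabilization. It reasoned that the small ring would be costly to build, and that the separated charges would find no help from any surrounding medium. The forecaster judged that the methyl group would do next to nothing for the transition state. It reasoned that the amino group would have to give up its conjugation with the ring in order to attack. The forecaster concluded that the product should lie high above the reactant, and that the transition state should therefore look like the product. It expected the carbon-oxygen bond to be stretched beyond an ordinary single bond, and it expected the new carbon-nitrogen bond to be close to its final length. The forecaster held that the barrier would have to sit above the reaction energy.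

Now we turn to the geometry of the saddle point. The calculation gives 1.89 Å for C7-N4 and 2.52 Å for O2-C7 at the transition state. For reference, it gives O2-C7 measuring 1.37 Å at the reactant end of the path and C7-N4 measuring 1.53 Å at the product end of the path. The reacting atoms form a ring of six atoms there, and the calculation finds a single imaginary frequency of 357i cm-1.

How far has each bond gone? A word on definitions: the bond orders are of Wiberg's kind, in the IAO basis and the charges are IAO charges, at B3LYP-D3(BJ)/def2-SVP. By the calculation, O2-C7 stands at 90% of its change in bond order at the transition state, while C7-N4 stands at 55% of its change in bond order. As for the sequence, along the path O2-C7 changes before C7-N4, and the path has a single stage. We can also look at where the charge sits. On the oxygen the calculation gives -0.24 e on O2 at the reactant end of the path and -0.43 e on O2 at the transition state. On the nitrogen it gives -0.50 e on N4 at the reactant end of the path and -0.39 e on N4 at the transition state.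

Now we need energies, and here is the convention: the level is M06-2X/def2-TZVP//B3LYP-D3(BJ)/def2-SVP in the gas phase and the energies are given in electronic energy, unless something else is named; a barrier is counted from the minimum at the reactant end of the path. The calculation gives a reaction energy of 75.0 kcal/mol in electronic energy between the minima at the two ends of the path at M06-2X/def2-TZVP//B3LYP-D3(BJ)/def2-SVP in the gas phase. For the climb it gives an 84.8 kcal/mol barrier in electronic energy above the minimum at the reactant end of the path at M06-2X/def2-TZVP//B3LYP-D3(BJ)/def2-SVP in the gas phase. Across the functionals, the same saddle point gives a barrier in electronic energy above the minimum at the reactant end of the path in the gas phase of 80.7 kcal/mol at B3LYP-D3(BJ)/def2-SVP, 82.0 kcal/mol at ωB97M-V/def2-TZVP and 84.8 kcal/mol at M06-2X/def2-TZVP.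

We go through the guesses one by one. On the look of the saddle point: the blind forecast that the transition state would be late holds: the transition state is late. On the forming bond: the blind forecast of 1.62 Å for C7-N4 at the transition state came out 0.27 Å too short. On the breaking bond: the forecast of 2.15 Å for O2-C7 came out 0.37 Å too short. On the height: the blind forecast of 72.0 kcal/mol for the barrier in electronic energy above the minimum at the reactant end of the path at M06-2X/def2-TZVP//B3LYP-D3(BJ)/def2-SVP in the gas phase came out 12.8 kcal/mol too low.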